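The groups on and next to the reacting atoms are the place to begin, and they can be read straight off the drawing: `C[C:9](C)=[S+:8][O-:7].Fc1cc(F)cc([C:1]#[CH:3])c1>>C[C:9]1(C)[S:8][O:7][CH:3]=[C:1]1c1cc(F)cc(F)c1`. The step drawn here, read from left to right, is a 1,3-dipolar cycloaddition of a sulfine (a thiocarbonyl oxide) to an alkyne. The sulfine `C[C:9](C)=[S+:8][O-:7]` has two methyl groups on C9, and C9 is double-bonded to S8. S8 carries a formal positive charge, and O7, bonded to S8, carries a formal negative one. The alkyne `[CH:3]#[C:1]c1cc(F)cc(F)c1` is terminal: C3 bears a single hydrogen, and C1 bears a benzene ring with two fluorine atoms, each meta to the ring carbon attached to C1. The labels pair the ends of the two molecules. C9-C1 forms between the carbon with the two methyl groups and the carbon with the fluorinated ring. O7-C3 forms between the oxygen and the carbon with the hydrogen. C9-S8 drops to a single bond. C1-C3, a triple bond in the alkyne, is a double bond in the product `C[C:9]1(C)[S:8][O:7][CH:3]=[C:1]1c1cc(F)cc(F)c1`. That product has a ring of five atoms, in the sequence C9, S8, O7, C3, C1, and it has no formal charge on S8 or O7. C9 there has four single bonds: two to methyl carbons, one to S8 and one to C1. Nothing was optimised in a solvent model: the gas-phase geometries are kept, and the energy in such a model is computed on them as they are; each barrier stands above the separated molecules; barriers are told in electronic energy, at B3LYP-D3(BJ)/def2-SVP. This step has a barrier of 11.4 kcal/mol in the gas phase and one of 13.5 kcal/mol in a conductor-like polarizable continuum model of toluene, a shift of +2.1 kcal/mol with the change of medium. With 695 steps of this class counted, the barrier shifts by a median of +1.7 kcal/mol, in eight of ten steps by +0.9 kcal/mol to +2.3 kcal/mol; this step, itself counted, lies within that span. Turning to a further step of this class, the class's rule gives that step's barrier in the conductor-like model of toluene as the one in the gas phase plus 1.7 kcal/mol, plus or minus 0.8 kcal/mol (so far does the span reach from its median); the margin is on the shift alone, not on how true the continuum model is. Worked through for this step, 11.4 kcal/mol plus 1.7 kcal/mol equals 13.1 kcal/mol; computed in the conductor-like model of toluene, the barrier is 13.5 kcal/mol, a distance of 0.4 kcal/mol, inside the margin; with nothing added the gap would be 2.1 kcal/mol. Oxidised sulfur needs a larger basis than def2-SVP. With the geometries unchanged, a better level, ωB97M-V/def2-TZVP, gives this step a gas-phase barrier of 22.8 kcal/mol.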